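`CO[B:3](OC)[CH2:7][C:8]#[C:4]C(C)C.[CH2:6]=[O:9]`

Start with what sits where. B3 carries two methoxy groups and the methylene carbon C7, which is bonded to C8 of the C8-C4 triple bond. The far alkyne carbon, C4, carries the isopropyl group. The partner is formaldehyde: C6 double-bonded to O9, with only hydrogens on C6.

The step as drawn: `CO[B:3](OC)[CH2:7][C:8]#[C:4]C(C)C.[CH2:6]=[O:9]>>CO[B:3](OC)[O:9][CH2:6][C:4](C(C)C)=[C:8]=[CH2:7]`

As drawn, from left to right, this step is a propargylboration of an aldehyde, in which the far end of the triple bond takes the carbonyl carbon over a ring of six.

Reading the two sides, C4-C6 forms, B3-O9 forms and C7-B3 breaks, so two bonds form and one breaks. C8-C7 rises to a double bond, O9-C6 drops to a single bond, and the triple bond C4-C8 ends as the other double bond of the cumulated chain.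

What would one guess from structures alone? The forecaster reasoned that the two alkoxy groups would temper the Lewis acidity of boron. It judged formaldehyde the most electrophilic carbonyl partner. The forecaster expected only slight resistance from the isopropyl group. For the overall energy, the forecaster reasoned that the new carbon-carbon bond and the strong boron-oxygen bond would outweigh the lost carbonyl pi bond and the weaker boron-carbon bond. It expected the step to release energy, with a penalty for turning the alkyne into an allene.

Now the numbers, with one convention for all of them: barriers are counted from the complex of the two partners; unless something else is named they are given in electronic energy, in the gas phase, at ωB97M-V/def2-TZVP//B3LYP-D3(BJ)/def2-SVP.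

The calculation gives a barrier in electronic energy above the complex of the two partners at ωB97M-V/def2-TZVP//B3LYP-D3(BJ)/def2-SVP in the gas phase that comes to 9.9 kcal/mol.

The blind forecast of 14.0 kcal/mol for the barrier in electronic energy above the complex of the two partners at ωB97M-V/def2-TZVP//B3LYP-D3(BJ)/def2-SVP in the gas phase lies 4.1 kcal/mol over the calculated value.

Now the kinds of energy, one at a time. Zero-point energy brings a barrier in electronic energy with zero-point energy above the complex of the two partners at ωB97M-V/def2-TZVP//B3LYP-D3(BJ)/def2-SVP in the gas phase that comes to 10.9 kcal/mol. Enthalpy brings a barrier in enthalpy above the complex of the two partners at ωB97M-V/def2-TZVP//B3LYP-D3(BJ)/def2-SVP in the gas phase that comes to 9.2 kcal/mol. The harmonic treatment then yields a barrier in free energy (harmonic, 1 atm) above the complex of the two partners at ωB97M-V/def2-TZVP//B3LYP-D3(BJ)/def2-SVP in the gas phase that comes to 14.0 kcal/mol.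

The treatment of low modes after Grimme places each vibration's entropy between that of a harmonic oscillator and that of a free rotor, the softer the vibration the closer to the rotor, while zero-point energy and enthalpy stay harmonic.

With it the saddle point has a barrier in free energy (low modes after Grimme, 1 atm) above the complex of the two partners at ωB97M-V/def2-TZVP//B3LYP-D3(BJ)/def2-SVP in the gas phase that comes to 13.1 kcal/mol. Switching the standard state gives a barrier in free energy (harmonic, 1 M) above the complex of the two partners at ωB97M-V/def2-TZVP//B3LYP-D3(BJ)/def2-SVP in the gas phase that comes to 14.0 kcal/mol and, with the low modes treated after Grimme, a barrier in free energy (low modes after Grimme, 1 M) above the complex of the two partners at ωB97M-V/def2-TZVP//B3LYP-D3(BJ)/def2-SVP in the gas phase that comes to 13.1 kcal/mol.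

The same comparison exists on the geometry's own level: going from electronic energy to free energy (harmonic, 1 atm) at B3LYP-D3(BJ)/def2-SVP in the gas phase raises the barrier, counted from the complex of the two partners, by 4.1 kcal/mol. Likewise, going from electronic energy to free energy (low modes after Grimme, 1 atm) at B3LYP-D3(BJ)/def2-SVP in the gas phase raises the barrier, counted from the complex of the two partners, by 3.2 kcal/mol.

Next, the same structures under other functionals: on the geometries optimised at B3LYP-D3(BJ)/def2-SVP, the saddle point's and those of the minima on both sides, the barrier in electronic energy above the complex of the two partners in the gas phase comes to 7.4 kcal/mol at B3LYP-D3(BJ)/def2-SVP, 4.2 kcal/mol at PBE0-D3(BJ)/def2-SVP, 12.1 kcal/mol at ωB97X-D/6-311+G(d,p) and 9.9 kcal/mol at ωB97M-V/def2-TZVP. Set against the geometry's own level, in electronic energy in the gas phase, the change from B3LYP-D3(BJ)/def2-SVP to PBE0-D3(BJ)/def2-SVP//B3LYP-D3(BJ)/def2-SVP lowers the barrier, counted from the complex of the two partners, by 3.2 kcal/mol. On the other side, in electronic energy in the gas phase, the change from B3LYP-D3(BJ)/def2-SVP to ωB97X-D/6-311+G(d,p)//B3LYP-D3(BJ)/def2-SVP raises the barrier, counted from the complex of the two partners, by 4.7 kcal/mol.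

Continuum solvent comes last. Going from the gas phase to a conductor-like polarizable continuum model of acetonitrile at B3LYP-D3(BJ)/def2-SVP, in electronic energy, moves the barrier, counted from the complex of the two partners, by 0.6 kcal/mol, which counts as about the same. Going from the gas phase to the SMD (solvation model based on density) continuum model of acetonitrile at B3LYP-D3(BJ)/def2-SVP, in electronic energy, moves the barrier, counted from the complex of the two partners, by 0.4 kcal/mol, which counts as about the same. Going from the gas phase to a conductor-like polarizable continuum model of toluene at B3LYP-D3(BJ)/def2-SVP, in electronic energy, moves the barrier, counted from the complex of the two partners, by 0.3 kcal/mol, which counts as about the same. Going from the gas phase to the SMD (solvation model based on density) continuum model of toluene at B3LYP-D3(BJ)/def2-SVP, in electronic energy, moves the barrier, counted from the complex of the two partners, by 0.1 kcal/mol, which counts as about the same.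

Where does the step lead? The geometry's own level gives a -43.0 kcal/mol reaction energy in electronic energy between the minima at the two ends of the path at B3LYP-D3(BJ)/def2-SVP in the gas phase. The reference level gives a -41.3 kcal/mol reaction energy in electronic energy between the minima at the two ends of the path at ωB97M-V/def2-TZVP//B3LYP-D3(BJ)/def2-SVP in the gas phase.

The blind forecast of -32.0 kcal/mol for the reaction energy in electronic energy between the minima at the two ends of the path at ωB97M-V/def2-TZVP//B3LYP-D3(BJ)/def2-SVP in the gas phase lies 9.3 kcal/mol over the calculated value.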